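Notes to self, azide plus alkyne, drawing first. The step as drawn: `Clc1ccc([N:2]=[N+:8]=[N-:3])cc1.c1csc([C:7]#[CH:6])c1>>Clc1ccc(-[n:2]2[n:8][n:3][c:7](-c3cccs3)[cH:6]2)cc1`. The azide is `[N-:3]=[N+:8]=[N:2]c1ccc(Cl)cc1`: a chain of three nitrogens, with N2 on the ring that carries the chlorine para to it, N8 in the middle with the formal plus charge, and N3 at the free end with the formal minus charge. The alkyne is `[CH:6]#[C:7]c1cccs1`: C6 and C7 are joined by the triple bond, C6 is the terminal carbon with its one hydrogen, and C7 carries the thiophene ring, attached at the ring carbon next to sulfur. The product `Clc1ccc(-[n:2]2[cH:6][c:7](-c3cccs3)[n:3][n:8]2)cc1` holds a five-membered ring of three nitrogens and two carbons, with the chlorophenyl group and the thiophene ring as its substituents. Two bonds form, N2-C6 and N3-C7, and the ring closes through them. So the nitrogen with the aryl group meets the carbon with the hydrogen, and the free end of the azide meets the carbon with the thiophene ring. As drawn, from left to right, this step is a 1,3-dipolar cycloaddition of an azide to an alkyne.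

Two things to chase along the path: where the transition state lies, and the timing of the two new bonds. Conventions before any numbers: unless the sentence names something else, read every energy as electronic energy at B3LYP-D3(BJ)/def2-SVP in the gas phase and every barrier as measured from the complex of the two partners. On bonds, the bond orders are of Wiberg's kind, in the IAO basis.

Where does the transition state lie? 31% of the stretch of the path in which the bonds change lies before the transition state. For N2-C6 and N3-C7, once 31% of the stretch of the path in which the bonds change lies behind, the electronic energy at B3LYP-D3(BJ)/def2-SVP in the gas phase has come to 22.8 kcal/mol above the complex of the two partners; N2-C6 measures 2.17 Å (bond order 0.28), N3-C7 measures 2.23 Å (0.28). How high is the barrier? The climb comes out as a barrier that comes to 22.8 kcal/mol above the complex of the two partners, in electronic energy at B3LYP-D3(BJ)/def2-SVP in the gas phase. Next to it stands a barrier that comes to 26.4 kcal/mol above the complex of the two partners, in electronic energy at ωB97M-V/def2-TZVP//B3LYP-D3(BJ)/def2-SVP in the gas phase. How far have the bond changes come at the transition state? Judged by how far the bond changes have come at the transition state, 22% on average (under 40% early, over 60% late), the transition state is early; the per cent of the stretch says where it lies on the way, which is another measure.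

Do N2-C6 and N3-C7 change together or one after the other? Along the path N2-C6 and N3-C7 change together. Bond by bond, N2-C6 is half changed at 55% of the stretch of the path in which the bonds change, and N3-C7 is half changed at 56% of that stretch. The path has a single stage.

Then, for the same two bonds, N2-C6 and N3-C7, once 98% of the stretch of the path in which the bonds change lies behind, the electronic energy at B3LYP-D3(BJ)/def2-SVP in the gas phase has come to 41.1 kcal/mol below the complex of the two partners; N2-C6 measures 1.45 Å (bond order 1.16), N3-C7 measures 1.43 Å (1.20). Mind that the point at 98% of that stretch is not the path's end: its energy stands 21.0 kcal/mol above the minimum at the product end of the path. The step has a reaction energy that comes to -62.1 kcal/mol between the minima at the two ends of the path, in electronic energy at B3LYP-D3(BJ)/def2-SVP in the gas phase.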